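A: What changes in this step, bond by bond, and what margin do I keep for a further step of its kind?

B: Here is the step as drawn: `O=[N+]([O-])c1ccc([C:3]#[N+:5][N-:7][CH:8]=[CH2:2])cc1>>O=[N+]([O-])c1ccc([C:3]2=[N:5][N:7]=[CH:8][CH2:2]2)cc1`. The step drawn here, read from left to right, is a 1,5-electrocyclisation of an N-vinyl nitrile imine. Start with the groups on the reacting atoms. C3 carries a para-nitrophenyl group and no hydrogen, and in the reactant it is triply bonded to N5. N5 bears a formal positive charge and its neighbour N7 a formal negative charge. N7 carries no hydrogen and is bonded to the vinyl group, whose inner carbon C8 has one hydrogen and whose outer carbon C2 is a methylene end with two. The reactant is therefore an open chain with the aryl group at one end and that methylene at the other. The product holds a ring of five atoms, two of them adjacent nitrogens. The new bond is C3-C2, which joins the two ends of the chain and closes that ring. No bond is gone outright. C3-N5 is drawn as a double bond in the product. C8-C2 drops to a single bond, and N7-C8 rises to a double bond. N5 and N7 carry no formal charge in the product.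

By reaction energy is meant the difference between the reactant and the product, each at its lowest located minimum; the comparison is of electronic energies in the gas phase; the two levels differ in how the energy is computed, not in the structures: the geometries are those of B3LYP-D3(BJ)/def2-SVP. For this step the calculation gives a reaction energy of -44.1 kcal/mol at M06-2X/def2-TZVP and of -50.7 kcal/mol at ωB97M-V/def2-TZVP; that is a shift of -6.6 kcal/mol. In this class, with 133 steps counted, the median shift is -5.8 kcal/mol, with eight of ten between -6.5 kcal/mol and -5.1 kcal/mol; this step is among those counted and lies under that span. For a further step in this class, the estimate of the reaction energy at ωB97M-V/def2-TZVP is the value at M06-2X/def2-TZVP less 5.8 kcal/mol, with a margin of 0.7 kcal/mol (how far that span reaches from its median); that margin is on the change of level alone. For this step the rule yields -44.1 kcal/mol less 5.8 kcal/mol, that is -49.9 kcal/mol; at ωB97M-V/def2-TZVP the calculation gives -50.7 kcal/mol, 0.8 kcal/mol away, outside the margin.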